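On the alkyne `Brc1ccc([C:5]#[CH:7])cc1`, C5 carries a benzene ring with a bromine para to the triple bond, and C7 at the open end carries a single hydrogen. The borane `C1CO[BH:6]O1` has H6 on B6, and the other two bonds at B6 go to oxygen atoms. Those oxygens belong to a ring of five atoms, closed by a bridge of two carbons. The product side is the alkene `Brc1ccc([C:5](=[CH2:7])[B:6]2OCCO2)cc1`. As drawn, from left to right, this step is a hydroboration of an alkyne by a free monomeric borane, boron and hydrogen adding to one side over four centres.

Setting the two sides next to each other, two bonds form and one breaks. C5-B6 is a new bond, which puts the boron on the carbon that bears the bromophenyl ring. C7-H6 is the other new bond, and it turns C7 into a methylene end with two hydrogens. B6-H6 is lost, as H6 passes from B6 to C7. The triple bond C5-C7 of the alkyne is drawn as a double bond in the product. C5 now has no hydrogen: its neighbours are the ring carbon, B6 and C7. B6 has three neighbours in the product, namely C5 and the two ring oxygens.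

A reaction energy is the difference between the separate, relaxed molecules of the two sides; all energies are electronic energies in the gas phase; one set of geometries, optimised at B3LYP-D3(BJ)/def2-SVP, serves both levels. This step's reaction energy reads -46.0 kcal/mol at M06-2X/def2-TZVP and -48.2 kcal/mol at ωB97M-V/def2-TZVP, a shift of -2.2 kcal/mol. In this class, with 155 steps counted, the same change of level shifts the reaction energy by -1.9 kcal/mol in the median, by -2.3 kcal/mol to -1.5 kcal/mol in eight of ten; this step, one of those counted, lies inside that span. For a further step of this class, take 1.9 kcal/mol off its reaction energy at M06-2X/def2-TZVP to estimate the one at ωB97M-V/def2-TZVP, give or take 0.4 kcal/mol, as far as that span reaches from the median; the margin tells how well the one level can stand in for the other in this class, not how accurate either is. Applied to this step, the rule turns -46.0 kcal/mol into -47.9 kcal/mol (less 1.9 kcal/mol), where ωB97M-V/def2-TZVP gives -48.2 kcal/mol, 0.3 kcal/mol away, inside the margin; the rule aside, 2.2 kcal/mol separates the value at M06-2X/def2-TZVP from the value at ωB97M-V/def2-TZVP.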